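Start with what you can read off the drawing, the groups on and next to the atoms that react: `O=C(C(F)(F)F)[C:4]1=[CH:7][C@@H:8](c2ccccc2)[N:9]=[N:5][CH2:6]1>>O=C(C(F)(F)F)[C:4](/[CH:7]=[CH:8]\c1ccccc1)=[CH2:6].[N:9]#[N:5]`. As drawn, from left to right, this step is a retro-Diels-Alder loss of dinitrogen from a 3,6-dihydropyridazine to a diene.

The reactant is a six-membered ring of four carbons and two nitrogens, built from C4, C7, C8, N9, N5 and C6. What sits on C8? A phenyl group and one hydrogen, and C8 is a stereocentre, bonded to N9 of the nitrogen-nitrogen double bond. And on the other nitrogen? N5 is bonded to C6, a methylene carbon with two hydrogens. C6 is joined to C4, which carries the trifluoroacetyl group, a ketone carbonyl with a trifluoromethyl group on it. C4 also holds a double bond to C7, a carbon with one hydrogen.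

Which bonds change? Two bonds break: C8-N9 and C6-N5. N5-N9 rises to a triple bond. The two nitrogens leave as `N#N`. C7-C4 drops to a single bond, C8-C7 rises to a double bond, and C4-C6 rises to a double bond.

What do you have in the other product? It is the open chain `[CH2:6]=[C:4](/[CH:7]=[CH:8]\c1ccccc1)C(=O)C(F)(F)F`, with a methylene end at C6 and the phenyl group on C8. As drawn, C4 and the phenyl group stand cis across C8-C7, and C8 is no stereocentre in this diene.

Every barrier is taken from the reactant at its lowest located minimum; a solvent model enters by single points alone, on the geometries optimised in the gas phase; barriers are told in electronic energy, at B3LYP-D3(BJ)/def2-SVP. From the gas phase to a conductor-like polarizable continuum model of acetonitrile this step's barrier goes from 7.3 kcal/mol to 9.3 kcal/mol: the change of medium shifts the barrier by +2.0 kcal/mol. Taking the 345 counted steps of the class together, eight of ten shifts lie from +0.8 kcal/mol to +2.3 kcal/mol, around a median of +1.9 kcal/mol; this step, itself counted, lies within that span. If a further step of this class is in question, the estimate of the barrier in the conductor-like model of acetonitrile is the value in the gas phase plus 1.9 kcal/mol, the margin being 1.1 kcal/mol, the farthest that the span runs from its median; such a margin leaves the continuum model's own error aside; at 1.1 kcal/mol the margin is over half of the median's 1.9 kcal/mol: the rule says which way the barrier shifts rather than how far. With this step's own numbers the rule reads 7.3 kcal/mol plus 1.9 kcal/mol, or 9.2 kcal/mol; computed in the conductor-like model of acetonitrile, the barrier is 9.3 kcal/mol, a distance of 0.1 kcal/mol, inside the margin; with nothing added the gap would be 2.0 kcal/mol.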